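The forecaster could see the drawn structures, the bonds that change, the level of theory and the medium; it could see no energy, no length and no bond order from the calculation. The starting material is `C=[C:3]1[CH:1](N)[C:5](=O)[N:4]1C`, a ring of four atoms as drawn, made up of C1, C3, N4 and C5. C1 carries an amino group, C3 an exocyclic methylene group, N4 a methyl group, and C5 the carbonyl oxygen. With labels the step reads `C=[C:3]1[N:4](C)[C:5](=O)[CH:1]1N>>N[CH:1]=[C:5]=O.C=[C:3]=[N:4]C`. The ring opens across two opposite sides: C1-C3 breaks and N4-C5 breaks. What remains of the ring are the two other sides. C1-C5 rises to a double bond in `N[CH:1]=[C:5]=O`, and N4-C3 rises to a double bond in `C=[C:3]=[N:4]C`. Each product thus holds a carbon atom with two double bonds, C5 in one fragment and C3 in the other.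

From these structures the forecaster reasoned toward the barrier by weighing what is given up against what is won. It reasoned that an amide bond and a carbon-carbon bond would be sacrificed for two cumulated fragments, and that the opening of the small ring would pay back only part of that cost. The amino group on C1 was thought to help the fragment that contains C5, which is probably mistaken, since an amino group usually destabilises a ketene. The forecaster mistakenly argued that C3, which in fact must go from trigonal to linear, needs little rehybridisation because it already carries a double bond. The barrier was therefore expected to be high, though eased by both substituents.

On the geometry, the forecaster judged that the two ring bonds should stretch unequally. C1-C3 was thought to be the weaker bond, so it should be the more stretched of the two at the saddle point. The amide bond N4-C5 was expected to keep some double-bond character, and it should therefore be only partly extended. For the position of the saddle point the forecaster weighed two things against each other. An energetically costly reaction should put the saddle point well along the path, whereas the amide bond was expected to have changed little there. The forecaster concluded that the transition state would be central.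

The geometry comes first among the computed results. In the optimised structure of the saddle point the reacting atoms form a ring of four atoms, and the path has a single stage. The carbon-carbon side of the ring starts with C1-C3 measuring 1.55 Å at the reactant end of the path, and the saddle point has C1-C3 measuring 2.57 Å at the transition state. The forecast of 2.15 Å for C1-C3 was 0.42 Å too short. The amide side begins with N4-C5 measuring 1.40 Å at the reactant end of the path and arrives at N4-C5 measuring 1.63 Å at the transition state. For this second distance, the forecast of 1.85 Å for N4-C5 was 0.22 Å too long.

The energy of this geometry is the next question, and a convention is needed for it: energies are given in electronic energy at M06-2X/def2-TZVP//B3LYP-D3(BJ)/def2-SVP in the gas phase, unless something else is named, and a barrier is counted from the minimum at the reactant end of the path. With three functionals applied to the same structures, the barrier in electronic energy above the minimum at the reactant end of the path in the gas phase, always with the saddle point and the minima on both sides as optimised at B3LYP-D3(BJ)/def2-SVP, comes to 68.9 kcal/mol at B3LYP-D3(BJ)/def2-SVP, 76.0 kcal/mol at ωB97M-V/def2-TZVP and 73.4 kcal/mol at M06-2X/def2-TZVP. On the height of the saddle point, the blind forecast of 40.0 kcal/mol for the barrier in electronic energy above the minimum at the reactant end of the path at M06-2X/def2-TZVP//B3LYP-D3(BJ)/def2-SVP in the gas phase was 33.4 kcal/mol too low. For the step as a whole the calculation gives a reaction energy of 45.7 kcal/mol in electronic energy between the minima at the two ends of the path at M06-2X/def2-TZVP//B3LYP-D3(BJ)/def2-SVP in the gas phase.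

How far each bond has come is read from the bond orders; by bond order is meant the Wiberg bond order in the IAO basis, by charge the IAO charge, at B3LYP-D3(BJ)/def2-SVP. The bond order of N4-C5 at the transition state, 0.66, is larger than that of C1-C3, 0.16. The two sides that stay show a C1-C5 bond order of 1.37 at the transition state and an N4-C3 bond order of 1.59. Set against the whole change of each bond, C1-C3 stands at 83% of its change in bond order, while N4-C5 stands at 42% of its change in bond order. In the calculation, the two breaking bonds have made 63% of their change in bond order on average. Concerning the place of the saddle point on the path, the blind forecast that the transition state would be central does not hold: the saddle point is late.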